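Student: How do I think through this step, where the alkene in the side chain of the substrate meets the cyclopentadiene?

Tutor: Which of the new carbon-carbon bonds is the shorter one at the transition state? Hold on to that question, and let us build up to it from the drawing. The reaction is `c1c(c(OC)cc2c1c(ncn2)Nc1cc(ccc1)C#C)NC(=O)/[CH:6]=[CH:3]/CNC1CC1.[CH:5]1C[CH:1]=[CH:4][CH:2]=1>>[CH:4]1[C@@H:1]2C[C@@H:5]([C@H:6](C(=O)Nc3c(cc4ncnc(Nc5cc(C#C)ccc5)c4c3)OC)[C@H:3]2CNC2CC2)[CH:2]=1`. Read left to right, the step is a Diels-Alder reaction.

Take the substrate. Its reacting carbons are C6 and C3, joined by a double bond. C6 bears the amide carbonyl, and the amide nitrogen is attached to the ring that also carries the methoxy group. C3 bears a methylene group, and that methylene is attached to the nitrogen of the cyclopropylamino group. The two ends of the alkene carry different groups.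

Now the cyclopentadiene. C1-C4 and C2-C5 are its double bonds, C4-C2 is the single bond between them, and a ring methylene joins C1 to C5.

Compare the two sides of the drawing. C3-C1 forms, and C6-C5 forms. C6-C3 becomes single, C1-C4 and C2-C5 each drop to a single bond, and C4-C2 rises to a double bond. In the product the ring methylene bridges C1 and C5, the amide group stays on C6, and the methylene side chain stays on C3. Both energies and geometries were taken from the neural network potential OrbMol v2. The potential was trained to match ωB97M-V with def2-TZVPD. A small network trained on similar steps at the potential's target DFT level corrected both geometries and energies.

With different groups on C6 and C3, do the new bonds come out equally long at the transition state? C3-C1 at the saddle point, 2.08 Å, is shorter than C6-C5, 2.37 Å. Set beside that, the calculation gives C3-C1 measuring 1.56 Å at the product end of the path and C6-C5 at 1.57 Å at the path's end.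

To say how much of each bond is present, we need one convention: GFN2-xTB yielded both the charges and the Wiberg bond orders. The new bonds appear as C3-C1 with a bond order of 0.40 at the saddle point and C6-C5 with a bond order of 0.24. At the alkene, the computed structure has C6-C3 with a bond order of 1.46. Across the carbons of the cyclopentadiene, it has C1-C4 with a bond order of 1.43, C4-C2 with a bond order of 1.39 and C2-C5 with a bond order of 1.52.

Which partner gives up charge? The cyclopentadiene has given up electron density at the saddle point, and the substrate has taken up electron density at the transition state.

Now for the energies: the zero is the complex of the two partners, in gas-phase electronic energy.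

How high is the climb to this transition state? The reactants face a 21.4 kcal/mol barrier. One conformer and arrangement of the partners was followed, and a lower one may exist.

And the product side? The step comes out with a -21.9 kcal/mol reaction energy from start to end of the path. The carbonyl group on the alkene lies under the diene (endo), and the other approach is not told here.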